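Bonds to track in `C[C:8]1=[C:6](C)[C@H:1](CC#N)[C:5]1=O>>C[C:8](/[C:6](C)=[CH:1]\CC#N)=[C:5]=O`: C5-C1 breaks, C5-C8 rises to a double bond, C6-C1 rises to a double bond, C8-C6 drops to a single bond. As drawn, from left to right, this step is an electrocyclic ring opening of a cyclobutenone to a vinylketene. The left side as drawn is a ring of four carbons, C1, C5, C8 and C6, with the carbonyl oxygen on C5, a methyl group each on C6 and C8, and the cyanomethyl group on C1, the stereocentre. The right side is an open chain: C5 stands between C8 and the oxygen, and C1 keeps the cyanomethyl group.

The saddle point and the minima on both sides were optimised at B3LYP-D3(BJ)/def2-SVP in gas phase, and every other level here is a single point on those geometries. What is open: how high is the barrier at each level, how far apart do the levels put it, and what does the dispersion term do to it? And where does the right side lie against the left? One convention up front: what follows is electronic energy at B3LYP-D3(BJ)/def2-SVP in the gas phase wherever nothing else is named, with each barrier counted from the reactant at its lowest located minimum.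

Shifts come ahead of barriers, counted from the level of the geometry. Start with the change of basis set, which here also takes the dispersion term away: in electronic energy in the gas phase, the change from B3LYP-D3(BJ)/def2-SVP to B3LYP/6-31G(d)//B3LYP-D3(BJ)/def2-SVP raises the barrier, counted from the reactant at its lowest located minimum, by 2.1 kcal/mol. Keeping the basis set and looking at the dispersion term alone, at B3LYP-D3(BJ)/def2-SVP, in electronic energy, the D3(BJ) dispersion term lowers the barrier, counted from the reactant at its lowest located minimum, by 1.7 kcal/mol. Now another name on the same basis set, with the dispersion term kept: in electronic energy in the gas phase, the change from B3LYP-D3(BJ)/def2-SVP to PBE0-D3(BJ)/def2-SVP//B3LYP-D3(BJ)/def2-SVP raises the barrier, counted from the reactant at its lowest located minimum, by 3.2 kcal/mol. Then a change of both name and basis set: in electronic energy in the gas phase, the change from B3LYP-D3(BJ)/def2-SVP to ωB97M-V/def2-TZVP//B3LYP-D3(BJ)/def2-SVP raises the barrier, counted from the reactant at its lowest located minimum, by 3.0 kcal/mol.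

Now the barriers themselves, in that order. The calculation gives a 30.7 kcal/mol barrier in electronic energy above the reactant at its lowest located minimum at B3LYP-D3(BJ)/def2-SVP in the gas phase. Next comes a 32.9 kcal/mol barrier in electronic energy above the reactant at its lowest located minimum at B3LYP/6-31G(d)//B3LYP-D3(BJ)/def2-SVP in the gas phase. The third entry is a 32.4 kcal/mol barrier in electronic energy above the reactant at its lowest located minimum at B3LYP/def2-SVP//B3LYP-D3(BJ)/def2-SVP in the gas phase. The fourth is a 33.9 kcal/mol barrier in electronic energy above the reactant at its lowest located minimum at PBE0-D3(BJ)/def2-SVP//B3LYP-D3(BJ)/def2-SVP in the gas phase. The step also carries a 33.7 kcal/mol barrier in electronic energy above the reactant at its lowest located minimum at ωB97M-V/def2-TZVP//B3LYP-D3(BJ)/def2-SVP in the gas phase.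

Now `CC(=C=O)/C(C)=C\CC#N` against `CC1=C(C)[C@H](CC#N)C1=O`, same order of levels. The step comes with a reaction energy of 7.1 kcal/mol in electronic energy between the separate, relaxed molecules of the two sides at B3LYP-D3(BJ)/def2-SVP in the gas phase. Next stands a reaction energy of 8.5 kcal/mol in electronic energy between the separate, relaxed molecules of the two sides at B3LYP/6-31G(d)//B3LYP-D3(BJ)/def2-SVP in the gas phase, and then a reaction energy of 7.7 kcal/mol in electronic energy between the separate, relaxed molecules of the two sides at B3LYP/def2-SVP//B3LYP-D3(BJ)/def2-SVP in the gas phase. The remaining two are a reaction energy of 12.1 kcal/mol in electronic energy between the separate, relaxed molecules of the two sides at PBE0-D3(BJ)/def2-SVP//B3LYP-D3(BJ)/def2-SVP in the gas phase and a reaction energy of 8.1 kcal/mol in electronic energy between the separate, relaxed molecules of the two sides at ωB97M-V/def2-TZVP//B3LYP-D3(BJ)/def2-SVP in the gas phase.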